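On seeing `Cl[C:8]1=[CH:1]C[CH:9]=[CH:2]1.C/[N:4]=[CH:5]/c1ccccc1Cl>>C[N:4]1[C@H:9]2C[C@H:1]([C:8](Cl)=[CH:2]2)[C@@H:5]1c1ccccc1Cl`, the forecaster reasoned that the carbon-nitrogen double bond would bring little activation to the step. As drawn, from left to right, this step is a hetero-Diels-Alder reaction of a diene with a heterodienophile. Partner A is `Cl[C:8]1=[CH:1]C[CH:9]=[CH:2]1`, which bears C1, C2, C8 and C9, and partner B is `C/[N:4]=[CH:5]/c1ccccc1Cl`, which bears N4 and C5.

What do the structures settle before any energy is asked for? Partner A is a five-membered ring with a chlorine on C8 and a methylene group between C1 and C9. Two bonds form, C1-C5 and C9-N4. C8-C2 rises to a double bond, while C1-C8, C2-C9 and C5-N4 each drop to a single bond. At the transition state the reacting atoms form a ring of six atoms, in the endo arrangement.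

How high should the climb be? The forecaster reasoned that partner B had only a methyl group on N4 and a conjugated aryl ring on C5. That ring, with its ortho chlorine, should offer little electronic activation. The forecaster expected a wide energy gap between the two partners, and it expected a barrier above those of activated partners. The chlorine on C8 should slightly lower the electron density of partner A and help little. The locked ring of partner A should keep the penalties for reaching the reactive geometry small.

Which new bond should be the shorter at the transition state? The forecaster reasoned that C5 was the more electrophilic end, so C1-C5 should be the more developed contact. The lone pair and lower polarizability of N4 should keep C9-N4 long.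

What should the transition state look like as a whole? The forecaster judged both bonds to be still distant from their final values and the geometry to be committed, and it concluded that the transition state would be central.

Now the calculation. The setting, unless another is named: electronic energy with zero-point energy, ωB97M-V/def2-TZVP//B3LYP-D3(BJ)/def2-SVP, the gas phase, with a barrier measured from the separated molecules. It first offers a barrier that comes to 16.0 kcal/mol above the separated molecules, in electronic energy at B3LYP-D3(BJ)/def2-SVP in the gas phase. Beside that figure stands a barrier that comes to 24.1 kcal/mol above the separated molecules, in electronic energy with zero-point energy at ωB97M-V/def2-TZVP//B3LYP-D3(BJ)/def2-SVP in the gas phase. The blind forecast of 27.0 kcal/mol for the barrier in electronic energy with zero-point energy above the separated molecules at ωB97M-V/def2-TZVP//B3LYP-D3(BJ)/def2-SVP in the gas phase lies 2.9 kcal/mol over the calculated value. Across the whole step, the calculation arrives at a reaction energy that comes to -13.3 kcal/mol between the separate, relaxed molecules of the two sides, in electronic energy with zero-point energy at ωB97M-V/def2-TZVP//B3LYP-D3(BJ)/def2-SVP in the gas phase.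

What does reaching the saddle point cost each molecule? The electronic distortion energy of partner A at B3LYP-D3(BJ)/def2-SVP in the gas phase, 24.0 kcal/mol, is larger than that of partner B, 11.0 kcal/mol. Against that cost stands an electronic interaction energy of -19.1 kcal/mol between the two distorted partners at the transition state at B3LYP-D3(BJ)/def2-SVP in the gas phase.

Which pair of frontier orbitals lies closer? The gap from the HOMO of partner A to the LUMO of partner B at B3LYP-D3(BJ)/def2-SVP, 4.7 eV, is smaller than the gap from the HOMO of partner B to the LUMO of partner A at B3LYP-D3(BJ)/def2-SVP, 5.9 eV.

Does charge pass between the partners on the way up? By bond order is meant the Wiberg bond order in the IAO basis, by charge the IAO charge, at B3LYP-D3(BJ)/def2-SVP. Partner A has given up 0.08 e of charge at the transition state, and partner B has taken up 0.08 e of charge at the transition state.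

How long are the new bonds at the saddle point? The optimised structure at the end of the path has a C1-C5 distance of 1.58 Å at the product end of the path. The saddle-point structure carries a C1-C5 distance of 2.36 Å at the transition state. The forecast of 2.15 Å for C1-C5 is 0.21 Å shorter than the calculated value.

The other new bond has its own pair of values. The computed path ends with a C9-N4 distance of 1.49 Å at the product end of the path. At the saddle point the structure has a C9-N4 distance of 1.89 Å at the transition state. The forecast of 2.45 Å for C9-N4 is 0.56 Å longer than the calculated value.

How far have the bonds come at that point? Within the ring of partner A the calculation has a C8-C2 bond order of 1.43, a C1-C8 bond order of 1.37 and a C2-C9 bond order of 1.31. The carbon-nitrogen bond of partner B shows a C5-N4 bond order of 1.39. The bond order of C9-N4 at the transition state, 0.53, is larger than that of C1-C5, 0.32. C1-C5 has covered 34% of the way to its product bond order at the transition state, and C9-N4 has covered 55% of the way to its product bond order. The forecast that C1-C5 would be the shorter, more developed contact does not hold: C9-N4 leads. The two forming bonds have made 45% of their change in bond order on average. The blind forecast that the transition state would be central holds: this is a central transition state.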